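Faced with `c1(nc2n(cnc2[c:4]([Cl:6])n1)Cc1cc(OC)c(OC)c(OC)c1)Cl.c1cc[n-:1]c1>>c1(OC)c(OC)cc(cc1OC)Cn1cnc2[c:4](nc(Cl)nc12)-[n:1]1cccc1.[Cl-:6]`, the forecaster reasoned that C4 should be the most electrophilic site of the substrate. The change drawn is an attack of an anion at an aromatic carbon that bears a halogen. The substrate is a fused bicycle of a six-membered and a five-membered ring, with a trimethoxybenzyl group on a nitrogen of the five-membered ring and a further chlorine on the carbon between the two nitrogens of the six-membered ring. As drawn, the negative charge of the pyrrolide stands on N1, and C4 carries Cl6. The C4-N1 bond forms and the C4-Cl6 bond breaks in this step.

The forecaster argued that the ring nitrogens, the fused imidazole and the other chlorine would pull electron density from C4. It reasoned that negative charge arriving at C4 could spread onto the ring nitrogens. The forecaster judged the pyrrolide to be a moderately poor nucleophile with a delocalized charge, and it thought chloride a good leaving group. From these two judgements it pictured a transition state that would look like an addition adduct, with C4 partly pyramidalized. The new C4-N1 bond was expected to be well advanced but slightly long, because the stabilized nucleophile would need the ring to accept charge and the chloride to begin leaving. The C4-Cl6 bond was expected to be clearly stretched beyond its length in the reactant. The forecaster reasoned that the electrostatic contacts binding the partners would have to be partly given up for the nucleophile to reach C4. In the gas phase the charge-dispersed transition state should meet no penalty, and the forecaster judged that this would keep the barrier down.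

The origin of the geometries and energies is the neural network potential OrbMol v2. The scale is gas-phase electronic energy, from the complex of the two partners. For the attack of N1 on C4 and the loss of Cl6, the calculation arrives at a barrier that comes to 7.0 kcal/mol. The blind forecast of 11.0 kcal/mol for the barrier turned out 4.0 kcal/mol too high. The overall step comes with a reaction energy that comes to -51.4 kcal/mol from start to end of the path, the products staying together as one complex. The barrier starts from a single conformer and arrangement of the partners, and a lower one is not ruled out.

The structure of the saddle point comes next. GFN2-xTB supplied charges and Wiberg bond orders. Between the partners, the pyrrolide has given up electron density at the transition state, and the substrate has taken up electron density at the saddle point. In the product, the new bond has C4-N1 at 1.39 Å at the end of the path. For the same bond the saddle point shows a C4-N1 bond order of 0.32 at the saddle point and a C4-N1 distance of 2.17 Å at the saddle point. The forecast of 1.95 Å for C4-N1 lay 0.22 Å too short. The reactant has C4-Cl6 measuring 1.72 Å at the path's reactant end. On the chlorine side, the computed saddle point shows a C4-Cl6 bond order of 0.97 at the saddle point and a C4-Cl6 distance of 1.74 Å in the transition structure. The guess of 1.93 Å for C4-Cl6 proved 0.19 Å too long. The potential imitates ωB97M-V/def2-TZVPD. To agree with DFT on like steps, the energy of the saddle point was lowered by three tenths of a kcal/mol.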